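`C[C-:3](C)[N+:6]([C:4](=O)O)=[CH2:9]`

The bonds to make and break, C3-C4 and C4-N6, stand in this reaction: `C[C-:3](C)[N+:6]([C:4](=O)O)=[CH2:9]>>C[C:3](C)([C:4](=O)O)[N:6]=[CH2:9]`. A class here gathers steps in which the same bonds change; in this step a carbon-carbon bond forms and a carbon-nitrogen bond breaks; its fellow members are steps that start from one molecule, from a public data set, recomputed here. Membership goes by the changing bonds and by which of them share an atom, not by what else the molecule bears; the largest member has 10 non-hydrogen atoms.

What is the reactant? It is a single molecule, an azomethine ylide as drawn. C3 carries the formal negative charge and N6 the formal positive charge, and the two atoms are bonded to each other. N6 has three carbon neighbours: C3, C4 and C9.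

What sits at the reacting atoms? C3 bears two methyl groups. C4 is the carbon of a carboxylic acid group, with its carbonyl oxygen and its hydroxyl group, and this group stands on N6. C9 is a methylene end, joined to N6 by a double bond.

What becomes of the carboxylic acid group? It exchanges one neighbour for another: C4-N6 breaks and C3-C4 forms. One bond forms and one breaks, and both of them end at C4.

What shape do the reacting atoms take at the saddle point? There, three of the four labelled atoms form a ring, and the remaining labelled atom lies outside it.

What is new in the product? The formal charges on C3 and N6 are gone. C3 is now a saturated carbon that bears the two methyl groups, the carboxylic acid group and N6. N6 is a neutral imine nitrogen with two neighbours, C3 and C9.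

One level throughout, B3LYP-D3(BJ)/def2-SVP, geometries and harmonic frequencies included; 298.15 K, an ideal gas at 1 atm; in this class one molecule passes through the saddle point; each barrier is taken from the minimum at the reactant end of the path. Zero-point energy, thermal enthalpy and entropy all change on the way up; the first two changes, and minus the temperature times the third, make the electronic barrier a free energy of activation. A correction of +0.5 kcal/mol leads from this step's barrier of 21.3 kcal/mol in electronic energy to 21.8 kcal/mol in free energy. +1.8 kcal/mol is the entropy term by itself: translation and nearly all rotation of the single molecule carry through to the saddle point unchanged. Over 135 counted steps of the class: a median correction of -1.6 kcal/mol, -3.1 kcal/mol to -0.2 kcal/mol for four in five; this step's correction lies over that range. An estimate for a further step of the class: its electronic barrier with 1.6 kcal/mol taken off, give or take 1.5 kcal/mol; at least four counted steps in five bear that out. Tried on this step: 21.3 kcal/mol with 1.6 kcal/mol taken off comes to 19.7 kcal/mol; the calculation gives 21.8 kcal/mol: 2.1 kcal/mol off, outside the margin.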